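`C[C:5](C)=[CH:8][CH2:3][O:7][S@@:2](C)=O>>C[C:5](C)([CH:8]=[CH2:3])[S:2](C)(=O)=[O:7]`

`C[C:5](C)=[CH:8][CH2:3][O:7][S@:2](=O)C1CC1>>C[C:5](C)([CH:8]=[CH2:3])[S:2](=O)(C1CC1)=[O:7]`

The two reactions drawn here belong to one class: read from left to right, each is a [2,3] rearrangement of an allyl sulfinate to an allyl sulfone.

One group separates the two structures: the methyl member has a methyl group on S2, and the cyclopropyl member has a cyclopropyl group, a ring of three carbons, on that same sulfur. The rest of the two reactants is identical. In each molecule S2 carries that group and a doubly bonded oxygen, and it is joined through O7 to the allyl chain. The chain runs from the methylene carbon C3 to C8, which is double-bonded to C5, and C5 bears two methyl groups.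

Both reactions call for the same bond changes. The new C5-S2 bond forms and C3-O7 breaks. C5-C8 drops to a single bond, C8-C3 rises to a double bond, and O7-S2 rises to a double bond. At the transition state the reacting atoms form a ring of five atoms. The varied group sits directly on S2, an atom of that ring and one end of the new bond, and it stays there throughout. The products are sulfones: S2 holds two doubly bonded oxygens, its methyl or cyclopropyl group, and C5, which now carries two methyl groups and a vinyl group made of C8 and C3.

Two barriers that lie 1.0 kcal/mol or less apart count as too close to call; all barriers here come from one level, B3LYP-D3(BJ)/def2-SVP, in the gas phase; a barrier means, for both members, the height above the reactant at its lowest located minimum; each structure is optimised at B3LYP-D3(BJ)/def2-SVP, and the harmonic frequencies are computed on it at the same level; for the free energies every molecule counts as an ideal gas at 1 atm and 298.15 K.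

The methyl member's barrier stands at 34.2 kcal/mol and the cyclopropyl member's at 32.1 kcal/mol in electronic energy; between the two lies a gap of 2.1 kcal/mol, the cyclopropyl member being the lower.

In free energy the barrier is 33.3 kcal/mol for the methyl member and 32.7 kcal/mol for the cyclopropyl member; the gap, 0.6 kcal/mol, is too close to call.

The change from electronic energy to free energy moves the methyl member's barrier by -0.9 kcal/mol and the cyclopropyl member's by +0.6 kcal/mol; the gap between the two, counted as the cyclopropyl member's barrier less the methyl member's, changes from -2.1 kcal/mol to -0.6 kcal/mol, by 1.5 kcal/mol.

Across 69 counted pairs of 54 reactions in this class, the sizes of the moves have these medians: 0.6 kcal/mol for a barrier, 0.7 kcal/mol for a gap; for eight of ten gaps the move is 1.3 kcal/mol or less; of the 43 pairs whose gap is called in electronic energy, the order in free energy is the same in 26, the reverse in none and too close to call in 17; this pair is among those counted.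

Should a further pair of this class come up, the gap in free energy is estimated as the gap in electronic energy, plus or minus 1.3 kcal/mol in eight cases of ten; a barrier's own median move, 0.6 kcal/mol, does not exceed a gap's 0.7 kcal/mol; what is counted is what the change of the kind of energy does to a pair's gap, not the error of the harmonic treatment.

This pair's own move of the gap, 1.5 kcal/mol, lies beyond the 1.3 kcal/mol that covers eight cases of ten; the order of the two is called in electronic energy and too close to call in free energy.

How often such an estimate holds was counted on some computed cases of the class; for further cases it may hold less often.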